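What does the step `COc1c[n:6][c:4]([N:5]=[N+:7]=[N-:1])s1>>COc1c[n:6]2[c:4](s1)[n:5][n:7][n:1]2` do to its labelled atoms, and how high is its barrier?

The reactant `COc1c[n:6][c:4]([N:5]=[N+:7]=[N-:1])s1` has a five-membered ring of one sulfur, one nitrogen and three carbons. C4 stands between the ring sulfur and the ring nitrogen N6, and it bears an azide chain through N5. N6 has C4 on one side and a ring carbon with one hydrogen on the other. That carbon is joined to the ring carbon with the methoxy group, and the sulfur closes the ring from there. N6 carries no substituent outside the ring. The chain runs from N5 through N7 to N1 and is drawn with two double bonds, a formal positive charge on N7 and a formal negative charge on N1.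

As drawn, from left to right, this step is an azide-tetrazole ring closure.

The new bond is N6-N1: the end of the chain closes onto the ring nitrogen. C4-N5, a single bond as drawn in the reactant, rises to a double bond. N6-C4, the double bond of the reactant's ring, drops to a single bond. N5-N7 also drops from a double to a single bond, and N7-N1 becomes a bond of the new ring. No bond breaks as drawn. The product `COc1c[n:6]2[c:4](s1)[n:5][n:7][n:1]2` holds a new five-membered ring of C4, N5, N7, N1 and N6, fused to the sulfur ring through the shared N6-C4 bond. N6 now bears N1 as its third neighbour, and the formal charges of the chain are gone.

Electronic energies in the gas phase, barriers from the reactant at its lowest located minimum; both levels on geometries from B3LYP-D3(BJ)/def2-SVP. Between B3LYP-D3(BJ)/def2-SVP and B3LYP-D3(BJ)/def2-TZVP this step's barrier moves by -0.7 kcal/mol: from 24.5 kcal/mol to 23.8 kcal/mol. Among the 355 steps of its class computed alike the median move is -0.1 kcal/mol; between -0.5 kcal/mol and +0.7 kcal/mol lie eight of ten: this step lies under the lower end of that span. A small median move, -0.1 kcal/mol: on a next step of this class computed alike allow for 0.8 kcal/mol around the barrier at B3LYP-D3(BJ)/def2-SVP with the median added: so near the sum came to the barrier at B3LYP-D3(BJ)/def2-TZVP in eight of ten or more of these steps. Held against this step: the sum, 24.4 kcal/mol, lies 0.6 kcal/mol from the barrier at B3LYP-D3(BJ)/def2-TZVP, 23.8 kcal/mol: inside the allowance.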